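`c1cn(c([nH]c1=O)=O)[C@@H]1O[C@@H]([C@@H](NO)[C@H]1[OH:7])CO.c1c[n+:6]([C:9](C)=O)ccc1N(C)C.CC(C)C(=O)[O-:2]`

What is the barrier of this step, and how long are the bonds at C9 at its transition state: `c1cn(c([nH]c1=O)=O)[C@@H]1O[C@@H]([C@@H](NO)[C@H]1[OH:7])CO.c1c[n+:6]([C:9](C)=O)ccc1N(C)C.CC(C)C(=O)[O-:2]>>[C@@H]1([C@@H]([O:7][C:9](C)=O)[C@H](n2c([nH]c(=O)cc2)=O)O[C@@H]1CO)NO.C(=O)(C(C)C)[OH:2].CN(c1cc[n:6]cc1)C`?

Seeing these structures, the forecaster thought that O7 would attack C9 as O2 removed H7 and the neutral pyridine left in one concerted step. It reasoned that the carboxylate would act as a general base and that the acetyl pyridinium would be a strongly activated acyl donor.

In kind, the step is an acyl transfer from an acyl pyridinium ion to an alcohol, with a carboxylate taking the proton.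

Let us read the drawing with care. In the reactants O7 bears H7, C9 is bonded to N6 of the positively charged ring, and O2 carries the negative charge of the isobutyrate.

Now for the height of the barrier. The reactants were expected to lie as a tightly bound ion pair. The forecaster reasoned that this tight binding should raise the barrier because charge would have to be redistributed. The hydroxyl proton was thought to be partly engaged with the carboxylate, so the attack of the oxygen should be assisted. The dimethylamino group was thought to make the pyridinium a somewhat poorer electrophile, but the pyridine should remain a good leaving group. The forecaster judged that the neighbouring hydroxylamino group and the ring oxygen would slightly reduce the nucleophilicity of O7. It reasoned that turning an ion pair into neutral products should release energy, and that this should hold the barrier down.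

The forecaster then pictured the transition state. Carbon C9 should be close to tetrahedral there. The forecaster expected clear stretching of C9-N6 because the leaving group should be good and a stable tetrahedral adduct should be unlikely. The forming O7-C9 bond was expected to be fairly advanced but long.

Now we can turn to the calculation. A neural network potential named OrbMol v2 gave both energies and geometries. The potential approximates ωB97M-V with def2-TZVPD. Electronic energies were corrected by a small network trained on similar steps at the potential's target DFT level. For the energies, counting starts at the minimum on the reactant side, in gas-phase electronic energy; at the reactant end the molecules lie together as one complex.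

The calculation returns an activation barrier of 5.6 kcal/mol. The blind forecast of 12.0 kcal/mol for the barrier lay 6.4 kcal/mol too high. One conformer and arrangement of the partners was followed, and a lower one is not ruled out.

The proton comes next, and we take its two bonds in turn. On the side of the alcohol, the optimised structures have O7-H7 of length 1.01 Å in the path's first minimum and O7-H7 at 1.39 Å at the transition state. On the side of the carboxylate, they have H7-O2 of length 1.08 Å in the transition structure and H7-O2 at 0.98 Å at the end of the path.

The bond orders are of Wiberg's kind, from GFN2-xTB. For the proton, the saddle point shows a bond order of 0.22 for O7-H7 at the transition state and a bond order of 0.62 for H7-O2. For the two bonds at C9, it shows a bond order of 0.27 for O7-C9 and a bond order of 0.84 for C9-N6.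

Now the lengths at C9, one bond at a time. The product has an O7-C9 length of 1.38 Å at the path's end, and the saddle point has an O7-C9 length of 2.04 Å in the transition state. The forecast of 1.75 Å for O7-C9 turned out 0.29 Å too short.

The other bond is C9-N6. The reactant has a C9-N6 distance of 1.48 Å at the start of the path, and the saddle point has C9-N6 of length 1.52 Å at the saddle. The forecast of 1.85 Å for C9-N6 ended up 0.33 Å too long. Zero-point energy is missing from the electronic energies, while a hydrogen moves in this step. At the end of this path the pyridine has left the carbon; a shallow tetrahedral adduct on the way is not ruled out at the reference level.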